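Start with the bonds you have to make and break, written out in the reaction as drawn: `CC(=O)Oc1cccc([C:6]#[N+:3][S-:2])c1.CO[CH:1]=[CH2:4]>>CO[C@@H:1]1[C:6](c2cccc(OC(C)=O)c2)=[N:3][S:2][CH2:4]1`. Two bonds form, C6-C1 and S2-C4, and nothing breaks outright. Two other bonds stay in place in a new form: C1-C4 drops to a single bond, and C6-N3, drawn triple on the left, is drawn double on the right.

As drawn, from left to right, this step is a 1,3-dipolar cycloaddition of a nitrile sulfide to an alkene.

Now ask yourself which atoms end up tied to which, and read the two partners atom by atom. In `CC(=O)Oc1cccc([C:6]#[N+:3][S-:2])c1`, C6 carries the benzene ring, and the acetate ester group stands meta to it on that ring. C6 is joined to N3 and N3 to S2, with the positive formal charge on N3 and the negative one on S2. In `[CH2:4]=[CH:1]OC`, C1 carries the methoxy group, and C4 is the methylene end of the double bond. Note which ends meet: C6 bonds to C1, the carbon with the methoxy group, and S2 bonds to C4.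

The product `CO[C@H:1]1[CH2:4][S:2][N:3]=[C:6]1c1cccc(OC(C)=O)c1` holds a five-membered ring. Walk around it and you pass C1, C6, N3, S2 and C4, then return to C1. The methoxy group stays on C1, and the aryl group stays on C6. Neither group's own bonds change as drawn.

Now for the path. For what comes next, energies are given in electronic energy at B3LYP-D3(BJ)/def2-SVP in the gas phase, unless something else is named, and a barrier is counted from the complex of the two partners. Likewise, the charges are IAO charges and the bond orders are of Wiberg's kind, in the IAO basis.

Put your eye on the pairs C6 and C1, and S2 and C4. 26% into the stretch of the path in which the bonds change, the electronic energy at B3LYP-D3(BJ)/def2-SVP in the gas phase stands at 16.7 kcal/mol above the complex of the two partners; C6-C1 is 2.34 Å long (bond order 0.18), S2-C4 is 2.76 Å long (0.17).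

Where does the transition state lie? The transition state comes at 38% of the stretch of the path in which the bonds change.

And how far have the bond changes come there? Judged by how far the bond changes have come at the transition state, 32% on average (under 40% early, over 60% late), the transition state is early; the per cent of the stretch says where it lies on the way, which is another measure.

How high is it? In the calculation, the climb comes out as an 18.1 kcal/mol barrier in electronic energy above the complex of the two partners at B3LYP-D3(BJ)/def2-SVP in the gas phase. Beside it stands a 20.6 kcal/mol barrier in electronic energy above the complex of the two partners at ωB97M-V/def2-TZVP//B3LYP-D3(BJ)/def2-SVP in the gas phase.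

The path has a single stage.

Look again at C6-C1 and S2-C4, the two new bonds of the ring. 96% into the stretch of the path in which the bonds change, the electronic energy at B3LYP-D3(BJ)/def2-SVP in the gas phase stands at 16.2 kcal/mol below the complex of the two partners; C6-C1 is 1.60 Å long (bond order 0.92), S2-C4 is 2.12 Å long (0.89).

At 96% of that stretch the path is not yet at its end: the energy there lies 13.7 kcal/mol above the minimum at the product end of the path. The calculation gives a reaction energy of -29.9 kcal/mol in electronic energy between the minima at the two ends of the path at B3LYP-D3(BJ)/def2-SVP in the gas phase. B3LYP-D3(BJ)/def2-SVP puts this step's reaction energy too high: on the same geometries ωB97M-V/def2-TZVP gives -40.1 kcal/mol.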